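`Clc1ccccc1-[c:6]1[n:3][n:9][n:1](-c2ccccc2)[n:2]1`

Bonds to make and break, by label: C6-N3, N1-N9, C6-N2 and N9-N3, all of them in this reaction: `Clc1ccccc1-[c:6]1[n:3][n:9][n:1](-c2ccccc2)[n:2]1>>Clc1ccccc1[C:6]#[N+:2][N-:1]c1ccccc1.[N:3]#[N:9]`.

The step drawn here, read from left to right, is a loss of dinitrogen from a 2,5-disubstituted tetrazole to a nitrile imine.

The reactant, then. Its core is a five-membered ring of one carbon and four nitrogens, running C6, N3, N9, N1, N2 and back to C6. Written with localised bonds and no formal charges, the ring has a double bond at C6-N2, another at N9-N3, and single links everywhere else. C6 is the only ring carbon. Outside the ring it bears a chlorophenyl group, with the chlorine on the ortho carbon, next to the aryl carbon bonded to C6. N1 bears a plain phenyl group. N2, N3 and N9 bear nothing beyond their ring neighbours, and none of the five ring atoms carries a hydrogen.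

Two bonds break: C6-N3 and N1-N9. Cutting both opens the ring and takes out N3 and N9 as one unit. N9-N3 rises to a triple bond, and that unit leaves as dinitrogen. C6-N2 rises to a triple bond as well. No bond forms between atoms that start out unbonded. What remains is an open chain: C6 now bears the chlorophenyl group and the triple bond to N2, N2 carries a formal positive charge, and N1 carries a formal negative charge and the phenyl group.

Gas phase, electronic energies, barriers from the reactant at its lowest located minimum; the geometries come from B3LYP-D3(BJ)/def2-SVP.

At B3LYP-D3(BJ)/def2-SVP this step's barrier is 36.3 kcal/mol, at B3LYP-D3(BJ)/def2-TZVP 33.1 kcal/mol: a move by -3.2 kcal/mol.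

The 125 steps of its class computed alike show -3.5 kcal/mol in the median for that change, eight of ten between -3.8 kcal/mol and -3.2 kcal/mol: this step lies at the upper edge of that span.

The barrier at B3LYP-D3(BJ)/def2-SVP with the class's median added came within 0.3 kcal/mol of the barrier at B3LYP-D3(BJ)/def2-TZVP in eight of ten or more of these steps: allow for as much on a next step of the class.

Tried on this step: 32.8 kcal/mol expected, 33.1 kcal/mol found at B3LYP-D3(BJ)/def2-TZVP: off by 0.3 kcal/mol, inside the allowance.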